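Consider one step, drawn with labels on the reacting atoms: `C/[N:3]=[CH:2]/[O:9][c:8]1ccc(-c2cccc([N+](=O)[O-])c2)cn1>>C[N:3]([CH:2]=[O:9])[c:8]1ccc(-c2cccc([N+](=O)[O-])c2)cn1`. The forecaster thought at once of an aryl group migrating from oxygen to nitrogen. As drawn, from left to right, this step is a Chapman rearrangement.

In the drawing, C8 is a carbon of the pyridine ring, bonded to the ring nitrogen and to O9. O9 is bonded to C2, and C2 is double-bonded to N3, which carries the methyl group. The pyridine ring also bears a phenyl ring with a nitro group, and both rings are drawn alike on the two sides of the arrow. As drawn, C8-N3 forms and C8-O9 breaks, while O9-C2 rises to a double bond and C2-N3 drops to a single bond. In the product, C2 is a formyl carbon bonded to O9 and N3. Three questions can be put to these structures: how high the step lies, how long the two changing bonds are at the top, and where along the path the top falls.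

The forecaster pictured C8 passing between O9 and N3 in a tight cyclic arrangement. It reasoned that the step was an intramolecular nucleophilic attack of N3 on an electron-poor aromatic carbon, with O9 as the leaving group. The ring nitrogen next to C8 should take up negative charge as N3 approached, and the nitro-bearing ring should withdraw a little further across the biaryl link. The methyl group on N3 should make that nitrogen a somewhat better nucleophile. The forecaster judged the geometric cost severe, with N3 forced to reach C8 at a poor angle to the breaking bond. The forecaster expected attack at such an aromatic carbon to be inherently demanding. It expected the pyridine activation to lower the barrier only moderately. The forecaster reasoned that the product should lie well below the reactant in energy, and that the tight geometry should keep both partial bonds fairly short. The forming carbon-nitrogen bond would be somewhat longer than a full bond, and the breaking carbon-oxygen bond would be stretched to a comparable degree. The forecaster concluded that the transition state would be roughly symmetric and central.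

Now to the calculation. Unless the sentence names something else, read every energy as free energy (harmonic, 1 atm) at ωB97M-V/def2-TZVP on geometries from B3LYP-D3(BJ)/def2-SVP in the gas phase and every barrier as measured from the reactant at its lowest located minimum. On the form of the route, the path has a single stage. The saddle point that joins the two structures has a single imaginary frequency of 550i cm-1. Between the two ends the calculation places a reaction energy of -20.1 kcal/mol at ωB97M-V/def2-TZVP//B3LYP-D3(BJ)/def2-SVP in the gas phase, in free energy (harmonic, 1 atm), between the reactant and the product, each at its lowest located minimum.

The height of the step comes next. For the climb, the calculation gives a barrier of 37.5 kcal/mol at ωB97M-V/def2-TZVP//B3LYP-D3(BJ)/def2-SVP in the gas phase, in free energy (harmonic, 1 atm), above the reactant at its lowest located minimum. The blind forecast of 31.0 kcal/mol for the barrier in free energy (harmonic, 1 atm) above the reactant at its lowest located minimum at ωB97M-V/def2-TZVP//B3LYP-D3(BJ)/def2-SVP in the gas phase came out 6.5 kcal/mol too low.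

The geometry at the top can now be taken bond by bond, beginning with the bond to oxygen. The optimised structures give C8-O9 at 1.38 Å at the reactant end of the path and C8-O9 at 1.69 Å at the transition state. The forecast of 1.90 Å for C8-O9 came out 0.21 Å too long. For the new bond to nitrogen, the optimised structures give C8-N3 at 1.41 Å at the product end of the path and C8-N3 at 1.82 Å at the transition state. The forecast of 1.95 Å for C8-N3 came out 0.13 Å too long, which counts as a hit. Along the path C8-N3 and C8-O9 change together. Turning to the motion across the saddle point, C8-N3 makes up 45% of the stretching of the two forming and breaking bonds in the imaginary mode, and C8-O9 makes up 55% of the stretching of the two forming and breaking bonds in the imaginary mode.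

The electronic description needs its own convention: the charges are IAO charges and the bond orders are of Wiberg's kind, in the IAO basis, at B3LYP-D3(BJ)/def2-SVP. For the two bonds at the migrating carbon, the calculation has C8-N3 with a bond order of 0.50 at the transition state and C8-O9 with a bond order of 0.57. The remaining two bonds lie in the chain from O9 through C2 to N3, and there the computed structure has O9-C2 with a bond order of 1.29 and C2-N3 with a bond order of 1.61.

Charges can be read atom by atom. The migrating carbon carries a charge of 0.33 e on C8 at the reactant end of the path and a charge of 0.35 e on C8 at the transition state. The oxygen shows a charge of -0.32 e on O9 at the reactant end of the path and a charge of -0.38 e on O9 at the transition state. The nitrogen has a charge of -0.31 e on N3 at the reactant end of the path and a charge of -0.21 e on N3 at the transition state.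

How far have the two bonds come at the top? In the computed bond orders, C8-N3 stands at 46% of its change in bond order, and C8-O9 stands at 42% of its change in bond order. On average the two forming and breaking bonds stand at 44% of their change in bond order. The blind forecast that the transition state would be central holds: this is a central transition state.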